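`FC(F)(F)c1ccc([C@@H:7]2[CH:8]=[CH:4][CH2:5]2)cc1>>FC(F)(F)c1ccc(/[CH:7]=[CH:8]/[CH:4]=[CH2:5])cc1`

`CC(C)(C)O[C@H:7]1[CH:8]=[CH:4][CH2:5]1>>CC(C)(C)O/[CH:7]=[CH:8]/[CH:4]=[CH2:5]`

As drawn, from left to right, either reaction is an electrocyclic ring opening of a cyclobutene.

The single change between the two structures is the group on C7: a para-substituted benzene ring in the 4-(trifluoromethyl)phenyl member, an ether oxygen carrying a tert-butyl group in the tert-butoxy member. Each reactant is a four-membered carbon ring with one double bond and one substituent. Around that ring run C7, which carries one hydrogen and the group; C8 and C4, the two alkene carbons; and C5, a methylene carbon joined to C7. In the 4-(trifluoromethyl)phenyl member, a benzene carbon is bonded to C7, and the trifluoromethyl group stands opposite that carbon on the benzene ring. In the tert-butoxy member, the oxygen atom is bonded to C7. In both reactions the ring bond C7-C5 breaks, and no new bond forms between separate atoms. C8-C4 drops to a single bond, while C7-C8 and C4-C5 each rise to a double bond. The changed group thus stands directly on C7, an atom that loses a bond. Each product is an open four-carbon diene chain running C7, C8, C4, C5, with a terminal methylene at C5 and the group on C7, trans to C4 across C7-C8.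

The zero of both barriers is the reactant at its lowest located minimum; each structure is optimised at B3LYP-D3(BJ)/def2-SVP, and the harmonic frequencies are computed on it at the same level; two barriers that lie 1.0 kcal/mol or less apart count as too close to call; the level and the medium stay the same throughout: B3LYP-D3(BJ)/def2-SVP, in the gas phase; to get the zero-point-corrected energy, the harmonic vibrations' zero-point energy is added to the electronic energy.

In electronic energy the barrier is 27.7 kcal/mol for the 4-(trifluoromethyl)phenyl member and 23.4 kcal/mol for the tert-butoxy member; the tert-butoxy member's is the lower by 4.3 kcal/mol.

In the zero-point-corrected energy one finds a barrier of 26.1 kcal/mol for the 4-(trifluoromethyl)phenyl member and of 21.8 kcal/mol for the tert-butoxy member; the tert-butoxy member's is the lower by 4.3 kcal/mol.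

The 4-(trifluoromethyl)phenyl member's barrier moves by -1.6 kcal/mol from electronic energy to the zero-point-corrected energy, the tert-butoxy member's by -1.6 kcal/mol; the gap, the tert-butoxy member's barrier less the 4-(trifluoromethyl)phenyl member's, stays at -4.3 kcal/mol: unchanged to the tenth.

Over 177 counted pairs, made of 120 reactions of this class, the median size of a barrier's move is 1.8 kcal/mol, that of a gap's move 0.1 kcal/mol; 0.3 kcal/mol or less is the move of eight gaps in ten; taken over the 110 pairs whose gap is called in electronic energy: the same order in the zero-point-corrected energy in 109, the other order in none, too close to call in 1; this pair is one of those counted.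

Should a further pair of this class come up, the gap in the zero-point-corrected energy is usually found within 0.3 kcal/mol of the gap in electronic energy; the barriers themselves move at least twice as far: 1.8 kcal/mol in the median against 0.1 kcal/mol; how true the harmonic treatment is lies outside these numbers.

This pair's gap moves by 0.0 kcal/mol, within the allowance of 0.3 kcal/mol; and the order stands: the lower barrier is the tert-butoxy member's in electronic energy and in the zero-point-corrected energy.

How often such an estimate holds was counted on some computed cases of the class; for further cases it may hold less often.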